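A: What the forecaster could see was the drawing and which bonds change; it could see no number of the calculation.

B: Then show the drawing.

A: `C(C)(c1nc[c:3]([O-:6])c(c1)CN)(C)C.[Br:4][CH2:9]c1ccc(F)cc1>>c1(ccc([CH2:9][O:6][c:3]2c(CN)cc(C(C)(C)C)nc2)cc1)F.[Br-:4]`

B: Which atoms matter?

A: O6 sits on C3 of the pyridine ring and carries the formal negative charge of the substrate. C9 is the methylene carbon of the fluorobenzyl bromide and bears Br4. O6-C9 forms and C9-Br4 breaks. As drawn, the step is a substitution of halide by an aryloxide.

B: How did the forecaster reason from that drawing?

A: The forecaster pictured O6 attacking C9 from the side opposite the bromine. The forecaster reasoned that spreading the oxide charge into the ring would make O6 a weaker nucleophile. It reasoned that a contact from the aminomethyl group to O6 would have to loosen at the transition state. Both effects should raise the barrier somewhat.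

B: And the electrophile?

A: The forecaster expected C9 to be a good electrophile, with the ring conjugating with the orbital developing there. Bromide should be an excellent leaving group, and moving the charge onto it should release energy.

B: What did that mean for the two bonds?

A: The forecaster expected both to be fairly long at the saddle point. It guessed one value for the barrier and one length for each bond.

B: Then to the calculation. What kind is it?

A: Behind both energies and geometries stands the neural network potential OrbMol v2. The scale is gas-phase free energy (298 K and 1 atm, low modes treated after Grimme), from the partners' complex, save where noted.

B: How high is the climb?

A: The computation shows a barrier of 11.3 kcal/mol. The blind guess of 10.0 kcal/mol for the barrier lies 1.3 kcal/mol under the calculated value. One initial conformer stands behind the barrier.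

B: What does the bonding look like at the transition state?

A: Bond orders (Wiberg) and charges come from GFN2-xTB. The computed structure has O6-C9 with a bond order of 0.28 in the transition state, C9-Br4 with a bond order of 0.49 and C3-O6 with a bond order of 1.28.

B: Now the distances. Take the bond that breaks.

A: The optimised structures show a C9-Br4 separation of 1.98 Å at the reactant end of the path and C9-Br4 at 2.44 Å in the transition structure. The forecast of 2.35 Å for C9-Br4 is 0.09 Å shorter than the calculated value.

B: And the bond that forms?

A: Here the geometries give O6-C9 of length 1.46 Å at the end of the path and O6-C9 at 2.10 Å at the transition state. The forecast of 2.05 Å for O6-C9 is 0.05 Å shorter than the calculated value. The potential aims to copy ωB97M-V in def2-TZVPD.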